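`CC(C)C[C:10]1=[C:9](Cl)[C:3](=[O:7])[C:8](=[O:1])[O:6]1>>CC(C)C[C:10]([C:9](Cl)=[C:3]=[O:7])=[O:6].[C-:8]#[O+:1]`

`Fc1ccc([C:10]2=[C:9](Cl)[C:3](=[O:7])[C:8](=[O:1])[O:6]2)cc1>>[O+:1]#[C-:8].Fc1ccc([C:10](=[O:6])[C:9](Cl)=[C:3]=[O:7])cc1`

The two reactions shown share their class: either one, taken from left to right as drawn, is a loss of carbon monoxide from a furan-2,3-dione to an alpha-oxoketene.

Both the isobutyl member and the 4-fluorophenyl member start from the same core on the left-hand side: a five-membered ring of one oxygen and four carbons, with two neighbouring carbonyl groups and a chlorine. Going round the ring from O6, C8 carries the carbonyl oxygen O1, C3 carries the carbonyl oxygen O7, C9 carries the chlorine, and C10 is bonded back to O6. C9 and C10 share the ring double bond. On the right-hand side of each reaction stand two separate molecules. One is carbon monoxide, made of C8 and O1. The other is an open chain: C10 is a ketone carbon bearing O6, and it is joined to C9, which keeps the chlorine and is joined to the ketene carbon C3 bearing O7.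

Two bonds break: O6-C8 and C8-C3 are lost. The right-hand side joins no pair of atoms that was unjoined on the left. O6-C10 rises to a double bond, C3-C9 rises to a double bond, C8-O1 rises to a triple bond, and C9-C10 drops to a single bond.

The one group that is changed stands on C10: isobutyl, attached through its methylene carbon, or 4-fluorophenyl, attached through the ring carbon opposite the fluorine. On each side it sits on C10, an atom whose bonds to O6 and C9 change, and it is bonded to neither C8 nor C3.

Structures are not part of the comparison: reactants and products are those optimised at B3LYP-D3(BJ)/def2-SVP for both levels; neither the kind of energy nor the medium changes: each number is an electronic reaction energy in the gas phase; both reaction energies are defined alike: the difference between the separate, relaxed molecules of the two sides, with the left-hand side subtracted; lower means further towards the negative; at 1.0 kcal/mol or less apart, two reaction energies are too close to call.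

At B3LYP-D3(BJ)/def2-SVP, 26.2 kcal/mol is computed as the reaction energy of the isobutyl member, 29.0 kcal/mol as that of the 4-fluorophenyl member: the isobutyl member is lower in reaction energy by 2.8 kcal/mol.

For the reaction energy at ωB97M-V/def2-TZVP the calculation returns 19.3 kcal/mol for the isobutyl member and 20.5 kcal/mol for the 4-fluorophenyl member; the difference comes to 1.2 kcal/mol, and the lower value belongs to the isobutyl member.

The difference, the 4-fluorophenyl member's reaction energy less the isobutyl member's, is what a formal exchange would cost or give: the 4-fluorophenyl member's reaction forwards together with the isobutyl member's backwards.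

The isobutyl member's reaction energy shifts by -6.9 kcal/mol between B3LYP-D3(BJ)/def2-SVP and ωB97M-V/def2-TZVP; the 4-fluorophenyl member's shifts by -8.5 kcal/mol; the difference between the two changes by 1.6 kcal/mol, from +2.8 kcal/mol to +1.2 kcal/mol.

In this class, where 345 pairs of 238 reactions are counted, a reaction energy shifts by 8.0 kcal/mol in the median, a difference by 0.5 kcal/mol (sizes only); eight in ten differences change by 1.8 kcal/mol at most; 200 pairs can be ranked at B3LYP-D3(BJ)/def2-SVP, and at ωB97M-V/def2-TZVP the ranking is unchanged in 177, reversed in none and lost, as too close, in 23; this pair was itself counted.

Looking ahead to the next pair of this class, carry the difference at B3LYP-D3(BJ)/def2-SVP over unchanged; eight times out of ten the difference at ωB97M-V/def2-TZVP lies within 1.8 kcal/mol of that; in 177 of the 200 ranked pairs the lower member stays the same; one reaction energy alone shifts by 8.0 kcal/mol in the median, at least double the 0.5 kcal/mol of a difference; agreement between the two settings is counted; the accuracy of either level is a separate matter.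

Held against that rule, this pair's difference changes by 1.6 kcal/mol, within the rule's 1.8 kcal/mol; and the isobutyl member keeps the lower reaction energy from B3LYP-D3(BJ)/def2-SVP to ωB97M-V/def2-TZVP.

How often such an estimate holds was counted on some computed cases of the class; for further cases it may hold less often.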